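`C[Si](C)(C)O[C:5]1=[CH:6][C:2](=O)[C@@H:1]1C`

Both paths start from the same kind of four-membered ring, a cyclobutenone. The ring atoms are C1, C2, C6 and C5. C2 is the carbonyl carbon, C5 bears the trimethylsilyloxy group, C6 bears one hydrogen, and C1 bears the methyl group and one hydrogen. C5 and C6 share the ring's double bond. The E-alkene path is drawn as `C[Si](C)(C)O[C:5]1=[CH:6][C:2](=O)[C@@H:1]1C>>C[Si](C)(C)O/[C:5](=[CH:1]/C)[CH:6]=[C:2]=O`, and the Z-alkene path as `C[Si](C)(C)O[C:5]1=[CH:6][C:2](=O)[C@H:1]1C>>C[Si](C)(C)O/[C:5](=[CH:1]\C)[CH:6]=[C:2]=O`. The two starting drawings differ at the stereocentre C1: they are mirror images, and either enantiomer can take either path.

Which bonds change? One bond breaks on either path, C2-C1, and the ring opens there. Reading the two ends of each drawing, C5-C1 rises to a double bond, C6-C5 drops to a single bond, and C2-C6 rises to a double bond. The open chain runs C1, C5, C6, C2 and ends in the oxygen on C2. C2 has become the central carbon of a ketene, and C1 has become an alkene carbon that still carries its methyl group.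

What, then, separates the two paths? Their lists of bonds are the same, and the difference lies in the name of the new alkene. The double bond C5-C1 has the oxygen on C5 and the methyl group on C1, and these two groups can stand across it in two ways. One path ends in the E-alkene `C/C=C(\C=C=O)O[Si](C)(C)C`, the other in the Z-alkene `C/C=C(/C=C=O)O[Si](C)(C)C`.

That leaves several questions open. Where on each path does the saddle point stand? What happens at the breaking bond there? How high is each barrier? Is there a gap between the paths, and does it appear in the reaction energies as well?

The saddle points come next, and their progress can be read from bond orders: the bond orders are of Wiberg's kind, in the IAO basis, at B3LYP-D3(BJ)/def2-SVP. Placing each saddle point along its path, the calculation has this: the transition state is central in both paths. At the breaking bond, the two structures can be set side by side, and the two paths are about the same in the C2-C1 distance and the share of its change in bond order that C2-C1 has made, all at the transition state.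

The next question is the height of the two saddle points. For all the energies in this text, the level here is ωB97M-V/def2-TZVP//B3LYP-D3(BJ)/def2-SVP in the gas phase and the kind of energy electronic energy, save where another is named; a barrier is measured from the reactant at its lowest located minimum. Setting the two ring openings beside each other, going from the E-alkene path to the Z-alkene path lowers the barrier in electronic energy above the reactant at its lowest located minimum at ωB97M-V/def2-TZVP//B3LYP-D3(BJ)/def2-SVP in the gas phase by 3.6 kcal/mol, from 30.6 kcal/mol to 27.0 kcal/mol. On that gap, the Z-alkene path is favoured over the E-alkene path, of the paths computed.

How do the two ketene products stand against their four-membered rings? For the whole step, the reaction energy in electronic energy between the reactant and the product, each at its lowest located minimum at ωB97M-V/def2-TZVP//B3LYP-D3(BJ)/def2-SVP in the gas phase on the E-alkene path, 4.1 kcal/mol, and that on the Z-alkene path, 3.7 kcal/mol, are about the same.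

How far does the gap between the paths hang on the energy method? Beside the gap just given stands a second pair of barriers: the barrier in electronic energy above the reactant at its lowest located minimum at B3LYP-D3(BJ)/def2-SVP in the gas phase on the Z-alkene path, 23.4 kcal/mol, is lower than that on the E-alkene path, 27.2 kcal/mol.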